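What does somebody see who holds only this drawing: `[BH3-:6][NH3+:5].C[C:1](C)=[N:3]c1c(F)c(F)c(F)c(F)c1F>>[BH2:6][NH2:5].C[CH:1](C)[NH:3]c1c(F)c(F)c(F)c(F)c1F`? The forecaster thought of the two moving hydrogens as opposite in polarity. It reasoned that the hydride on B6 should go to C1 and that the proton on N5 should go to N3.

The step drawn here, read from left to right, is a transfer of two hydrogens from an amine borane to an imine. Partner A is `[BH3-:6][NH3+:5]`, which bears N5, B6, H6 and H5, and partner B is `C[C:1](C)=[N:3]c1c(F)c(F)c(F)c(F)c1F`, which bears C1 and N3.

Before any further reasoning, a careful reader asks what the drawing itself settles. On the left, B6 and N5 are bonded to each other, B6 carries H6 and N5 carries H5. C1 carries two methyl groups and is doubly bonded to N3, and N3 carries the pentafluorophenyl ring. On the right, the former H6 is bonded to C1 and the former H5 is bonded to N3. So H5-N3 and H6-C1 form, H5-N5 and B6-H6 break, and C1-N3 drops to a single bond.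

What could decide how the two transfers share the work? The forecaster reasoned that the pentafluorophenyl group would pull electron density from the lone pair of N3. It reasoned that this should make C1 a better acceptor for the hydride. It reasoned too that N3 would be a poorer acceptor for the proton. The forecaster expected H5-N3 to be still long at the transition state. The forecaster expected H5-N5 to be stretched only modestly there. The forecaster concluded that the transition state would be central once both transfers were taken together. The forecaster argued that the electron-poor aryl group would lower the cost of moving the hydride, and it inferred its barrier above the complex from that.

Each of these claims now needs a number, taken one at a time. On the energies, energies are given in free energy (harmonic, 1 atm) at ωB97M-V/def2-TZVP//B3LYP-D3(BJ)/def2-SVP in the gas phase, unless something else is named, and a barrier is counted from the complex of the two partners. Does the step lead anywhere at all? The calculation finds a reaction energy in free energy (harmonic, 1 atm) between the minima at the two ends of the path at ωB97M-V/def2-TZVP//B3LYP-D3(BJ)/def2-SVP in the gas phase that comes to -18.0 kcal/mol. And how high is the pass? From the separated molecules the path has a barrier in electronic energy above the separated molecules at B3LYP-D3(BJ)/def2-SVP in the gas phase that comes to 2.4 kcal/mol. From the complex, the step has a barrier in free energy (harmonic, 1 atm) above the complex of the two partners at ωB97M-V/def2-TZVP//B3LYP-D3(BJ)/def2-SVP in the gas phase that comes to 22.2 kcal/mol. The blind forecast of 22.0 kcal/mol for the barrier in free energy (harmonic, 1 atm) above the complex of the two partners at ωB97M-V/def2-TZVP//B3LYP-D3(BJ)/def2-SVP in the gas phase came out 0.2 kcal/mol too low, which counts as a hit.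

What does it cost to bring each partner to its shape at the saddle point? The electronic distortion energy of partner A at B3LYP-D3(BJ)/def2-SVP in the gas phase, 23.4 kcal/mol, is larger than that of partner B, 15.6 kcal/mol. And what do the two partners get back from each other there? Here the computed answer is an electronic interaction energy of -36.7 kcal/mol between the two distorted partners at the transition state at B3LYP-D3(BJ)/def2-SVP in the gas phase.

Which way does charge run between them? Of the two frontier gaps, the gap from the HOMO of partner B to the LUMO of partner A at B3LYP-D3(BJ)/def2-SVP, 6.7 eV, is larger than the gap from the HOMO of partner A to the LUMO of partner B at B3LYP-D3(BJ)/def2-SVP, 6.1 eV. For charges and bond orders, charges are IAO charges and bond orders are Wiberg bond orders in the IAO basis, at B3LYP-D3(BJ)/def2-SVP. Partner A has given up 0.21 e of charge at the transition state, and partner B has taken up 0.21 e of charge at the transition state. Within partner A, B6 carries a charge of -0.36 e on B6 at the reactant end of the path and a charge of -0.18 e on B6 at the transition state.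

Now the geometry. Where has H5 got to? Toward N3, the optimised structure has H5-N3 at 1.44 Å. The forecast of 1.55 Å for H5-N3 came out 0.11 Å too long. The path ends with H5-N3 at 1.01 Å at the product end of the path. On the side of N5, the path opens with H5-N5 at 1.04 Å at the reactant end of the path and then has H5-N5 at 1.18 Å at the transition state. The forecast of 1.10 Å for H5-N5 came out 0.08 Å too short, which counts as a hit.

And H6, the other travelling hydrogen? On the side of B6, the path opens with B6-H6 at 1.23 Å at the reactant end of the path and then has B6-H6 at 1.37 Å at the transition state. Toward C1, the saddle point has H6-C1 at 1.41 Å, and the path ends with H6-C1 at 1.10 Å at the product end of the path.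

How far has each bond come by this point? H5-N3 has made 31% of its change in bond order at the transition state, and H5-N5 has made 31% of its change in bond order. H6-C1 has made 44% of its change in bond order, and B6-H6 has made 48% of its change in bond order. Beyond these four, the structure has a C1-N3 bond order of 1.30 and a B6-N5 bond order of 0.93. Does the path pause anywhere? The path runs in one stage, with a synchronicity of 0.87 at the transition state. What of the step as a whole? The four forming and breaking bonds have made 38% of their change in bond order on average at the transition state. The blind forecast that the transition state would be central does not hold: this is an early transition state.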